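Let us start with what is drawn on the board. We have two ketenes, `O=[C:9]=[CH:7]Cl` and `O=[C:9]=[CH:7]Br`, and each meets the same alkene, `[CH:3]1=[CH:6]C1`. The alkene is a three-membered ring holding one double bond. C3 and C6 are its two alkene carbons, and a methylene bridges them. On the ketene, C9 is the central carbon and carries the oxygen, while C7 carries one hydrogen and one halogen: chlorine in the one member, bromine in the other. The labelled chloro case is `O=[C:9]=[CH:7]Cl.C1[CH:6]=[CH:3]1>>O=[C:9]1[C@@H:7](Cl)[C@@H:3]2C[C@H:6]12`. C7-C3 forms, C9-C6 forms, C7-C9 drops to a single bond and C6-C3 drops to a single bond. The chloro product, `O=C1[C@@H](Cl)[C@@H]2C[C@H]12`, is a four-membered ketone ring fused to a three-membered ring, and the bromo product, `O=C1[C@H](Br)[C@H]2C[C@@H]12`, is built the same way. So the one change we made sits directly on an atom that gains a bond.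

What should swapping one halogen for the other do to the barrier? The forecaster reasoned that chlorine should pull harder through the bonds as the more electronegative halogen, and that this should favour the chloro member. It reasoned that bromine would be softer and more polarizable, and that this should favour the bromo member. The forecaster judged that these effects would roughly cancel. It concluded that the two barriers should be about the same, with a small gap between them.

Energies are given in electronic energy at ωB97M-V/def2-TZVP//B3LYP-D3(BJ)/def2-SVP in the gas phase, unless something else is named, and a barrier is counted from the separated molecules. Now the two barriers: the blind forecast that the two barriers would come out about the same does not hold: the barrier in electronic energy above the separated molecules at ωB97M-V/def2-TZVP//B3LYP-D3(BJ)/def2-SVP in the gas phase for the bromo member, 15.7 kcal/mol, is higher than that for the chloro member, 14.0 kcal/mol. The blind forecast of 0.4 kcal/mol for the gap between the two barriers in electronic energy above the separated molecules at ωB97M-V/def2-TZVP//B3LYP-D3(BJ)/def2-SVP in the gas phase came out 1.3 kcal/mol too small. With bromine in place of chlorine on C7, the barrier in electronic energy above the separated molecules at ωB97M-V/def2-TZVP//B3LYP-D3(BJ)/def2-SVP in the gas phase of the bromo member lies 1.7 kcal/mol above that of the chloro member.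

Let us draw the two saddle points next. For these, by bond order is meant the Wiberg bond order in the IAO basis, by charge the IAO charge, at B3LYP-D3(BJ)/def2-SVP. We begin at the carbon that carries the halogen, with C7-C3, and we set C9-C6 beside it. C7-C3 at the transition state of the chloro member, 2.70 Å, is longer than C9-C6, 1.89 Å, and at the transition state of the chloro member, C7-C3 is less advanced than C9-C6. We move across the board to the other ketene. C7-C3 at the transition state of the bromo member, 2.70 Å, is longer than C9-C6, 1.87 Å, and at the transition state of the bromo member, C9-C6 is further along than C7-C3. On the position along the path, the transition state is early in both members. Set side by side, the two members are about the same in the C7-C3 distance, the C9-C6 distance, the charge on C9, the charge on C6 and the charge on C3, all at the transition state.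

We still have C7 to look at, the carbon that carries the halogen. The charge on C7 at the transition state of the bromo member, -0.35 e, is more negative than that at the transition state of the chloro member, -0.30 e. Now we go to the end of the step, at the fused ketone, where the reaction energy in electronic energy between the separate, relaxed molecules of the two sides at ωB97M-V/def2-TZVP//B3LYP-D3(BJ)/def2-SVP in the gas phase for the chloro member, -60.9 kcal/mol, is lower than that for the bromo member, -59.6 kcal/mol. We close with the pair of barriers once more: the barrier in electronic energy above the separated molecules at B3LYP-D3(BJ)/def2-SVP in the gas phase for the bromo member, 10.5 kcal/mol, is higher than that for the chloro member, 9.0 kcal/mol.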